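The place to look is the ring of atoms in which the bonds change, and the drawn step supplies it: `CC[N+:7](=[CH2:9])[O-:8].CN(C)/[CH:6]=[CH:3]/C#N>>CC[N:7]1[CH2:9][C@H:6](N(C)C)[C@@H:3](C#N)[O:8]1`. At the saddle point the reacting atoms C9, N7, O8, C3 and C6 form a ring of five atoms, and its shape is exo, with the cyano group as the reference group. The step drawn here, read from left to right, is a 1,3-dipolar cycloaddition of a nitrone to an alkene. What has to change can be read off the drawing. C9-C6 forms, joining the methylene carbon to the alkene carbon that bears the dimethylamino group. O8-C3 forms, joining the oxygen with the formal negative charge to the alkene carbon that bears the cyano group. C9-N7 drops to a single bond, and C6-C3 drops to a single bond.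

Before any barrier is quoted, one thing has to be known: where do the structures come from? The saddle point and the minima on both sides were optimised at B3LYP-D3(BJ)/def2-SVP, and every other level below is a single point on those geometries. How high, then, is the barrier, and how far down do the products lie? Here the level is B3LYP-D3(BJ)/def2-SVP in the gas phase, energies are told in electronic energy and a barrier is measured from the separated molecules, save where something else is named. The optimised structures give the step a 17.1 kcal/mol barrier at B3LYP-D3(BJ)/def2-SVP in the gas phase, in electronic energy, above the separated molecules. Between its two ends the calculation places a reaction energy of -13.3 kcal/mol at B3LYP-D3(BJ)/def2-SVP in the gas phase, in electronic energy, between the separate, relaxed molecules of the two sides.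

Is that barrier a fact of the step, or a fact of one level? The same structures can be asked again, level by level. The next answer is a 21.3 kcal/mol barrier at M06-2X/6-311+G(d,p)//B3LYP-D3(BJ)/def2-SVP in the gas phase, in electronic energy, above the separated molecules. Beside it stands a reaction energy of -19.6 kcal/mol at M06-2X/6-311+G(d,p)//B3LYP-D3(BJ)/def2-SVP in the gas phase, in electronic energy, between the separate, relaxed molecules of the two sides. How far is that barrier from the starting number? In electronic energy in the gas phase, the change from B3LYP-D3(BJ)/def2-SVP to M06-2X/6-311+G(d,p)//B3LYP-D3(BJ)/def2-SVP raises the barrier, counted from the separated molecules, by 4.2 kcal/mol.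

What does a change of basis set alone give? The step now carries a 23.8 kcal/mol barrier at M06-2X/def2-TZVP//B3LYP-D3(BJ)/def2-SVP in the gas phase, in electronic energy, above the separated molecules, and its two ends are separated by a reaction energy of -17.2 kcal/mol at M06-2X/def2-TZVP//B3LYP-D3(BJ)/def2-SVP in the gas phase, in electronic energy, between the separate, relaxed molecules of the two sides. And the shift? In electronic energy in the gas phase, the change from B3LYP-D3(BJ)/def2-SVP to M06-2X/def2-TZVP//B3LYP-D3(BJ)/def2-SVP raises the barrier, counted from the separated molecules, by 6.7 kcal/mol.

A sceptic asks next about another functional, again with two basis sets. Its first level assigns a 21.5 kcal/mol barrier at ωB97X-D/6-311+G(d,p)//B3LYP-D3(BJ)/def2-SVP in the gas phase, in electronic energy, above the separated molecules. The two ends then stand at a reaction energy of -17.0 kcal/mol at ωB97X-D/6-311+G(d,p)//B3LYP-D3(BJ)/def2-SVP in the gas phase, in electronic energy, between the separate, relaxed molecules of the two sides. What is the distance from the starting number? In electronic energy in the gas phase, the change from B3LYP-D3(BJ)/def2-SVP to ωB97X-D/6-311+G(d,p)//B3LYP-D3(BJ)/def2-SVP raises the barrier, counted from the separated molecules, by 4.4 kcal/mol. Its second level assigns a 23.7 kcal/mol barrier at ωB97X-D/def2-TZVP//B3LYP-D3(BJ)/def2-SVP in the gas phase, in electronic energy, above the separated molecules. With that barrier comes a reaction energy of -15.2 kcal/mol at ωB97X-D/def2-TZVP//B3LYP-D3(BJ)/def2-SVP in the gas phase, in electronic energy, between the separate, relaxed molecules of the two sides. The same question again: how far? In electronic energy in the gas phase, the change from B3LYP-D3(BJ)/def2-SVP to ωB97X-D/def2-TZVP//B3LYP-D3(BJ)/def2-SVP raises the barrier, counted from the separated molecules, by 6.6 kcal/mol.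

One level remains to be asked. It yields a 19.8 kcal/mol barrier at PBE0-D3(BJ)/def2-TZVP//B3LYP-D3(BJ)/def2-SVP in the gas phase, in electronic energy, above the separated molecules. For the two ends it yields a reaction energy of -15.7 kcal/mol at PBE0-D3(BJ)/def2-TZVP//B3LYP-D3(BJ)/def2-SVP in the gas phase, in electronic energy, between the separate, relaxed molecules of the two sides. What is the last shift? In electronic energy in the gas phase, the change from B3LYP-D3(BJ)/def2-SVP to PBE0-D3(BJ)/def2-TZVP//B3LYP-D3(BJ)/def2-SVP raises the barrier, counted from the separated molecules, by 2.7 kcal/mol.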